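Reading this as a synthetic chemist, I start with what hangs on the reacting atoms. The nitrone `C/[N+:8]([O-:9])=[CH:4]/C1CC1` has a methyl group on N8, the formal positive charge on that same nitrogen, and the formal negative charge on O9. Its carbon, C4, carries a cyclopropyl ring and one hydrogen. The alkene `CC/[CH:7]=[CH:1]/C=O` has two different ends: C7 bears an ethyl group, and C1 bears a formyl group. Each of those two carbons also carries one hydrogen.

The product as drawn is `CC[C@H:7]1[O:9][N:8](C)[C@@H:4](C2CC2)[C@@H:1]1C=O`. Reading the labels across, C4 is now joined to C1 and O9 is now joined to C7, so two bonds form, C4-C1 and O9-C7. The drawn double bonds C4-N8 and C1-C7 each drop to a single bond. The product has a five-membered ring made of C7, O9, N8, C4 and C1, with the ethyl group on C7, the cyclopropyl ring on C4, the formyl group on C1 and the methyl group on N8. The ethyl, methyl, cyclopropyl and formyl groups come through unchanged as drawn.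

As drawn, from left to right, this step is a 1,3-dipolar cycloaddition of a nitrone to an alkene. The path taken here is the endo one, with the formyl group as the reference group, and the carbonyl group on C1 is s-cis. The path runs in one stage. The setting, unless another is named: electronic energy, B3LYP-D3(BJ)/def2-SVP, the gas phase, with a barrier measured from the complex of the two partners. The bond orders are of Wiberg's kind, in the IAO basis.

Now take the two forming bonds along that path, C4-C1 and O9-C7, and watch the distance across each. At 26% of the stretch of the path in which the bonds change, the electronic energy at B3LYP-D3(BJ)/def2-SVP in the gas phase is 6.9 kcal/mol above the complex of the two partners, with C4-C1 at 2.66 Å (bond order 0.08), O9-C7 at 2.16 Å (0.22).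

Where does the transition state lie? The transition state lies at 54% of the stretch of the path in which the bonds change. How high is that pass for someone planning this reaction? The calculation gives a barrier of 12.0 kcal/mol at B3LYP-D3(BJ)/def2-SVP in the gas phase, in electronic energy, above the complex of the two partners. Beside it stands a barrier of 13.0 kcal/mol at ωB97M-V/def2-TZVP//B3LYP-D3(BJ)/def2-SVP in the gas phase, in electronic energy, above the complex of the two partners. Is this transition state early, central or late? At the transition state the two forming bonds stand, on average, at 43% of their change in bond order; under 40% counts as early and over 60% as late, so it is central; the per cent of the stretch measures something else, the place on the way.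

Beyond that point, look again at C4-C1 and O9-C7, the two bonds that close the ring. At 96% of the stretch of the path in which the bonds change, the electronic energy at B3LYP-D3(BJ)/def2-SVP in the gas phase is 6.5 kcal/mol below the complex of the two partners, with C4-C1 at 1.74 Å (bond order 0.82), O9-C7 at 1.48 Å (0.89). The point at 96% of that stretch is not the path's end: its energy stands 8.0 kcal/mol above the minimum at the product end of the path. The step as a whole comes out with a reaction energy of -14.5 kcal/mol at B3LYP-D3(BJ)/def2-SVP in the gas phase, in electronic energy, between the minima at the two ends of the path.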